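At the reactant end of the path stands `Fc1ccc(/[CH:7]=[CH:2]\[CH2:4][O:8][CH:1]=[CH2:3])cc1`, an allyl vinyl ether with a fluorophenyl ring on C7. Read along the chain, the reacting atoms are C3, C1, O8, C4, C2 and C7: a vinyl group C3-C1 bound through C1 to O8, a methylene carbon C4 on the other side of the oxygen, and the alkene C2-C7 that carries the aryl group. The product is `Fc1ccc([C@H:7]([CH2:3][CH:1]=[O:8])[CH:2]=[CH2:4])cc1`, an aldehyde in which C7 has become a stereocentre bearing the aryl ring, a vinyl group and the chain that ends in the carbonyl group.

Setting the two drawings side by side gives the list of changes. C3-C7 forms. O8-C4 breaks. C1-O8 rises to a double bond, and so does C4-C2. C3-C1 drops to a single bond, as does C2-C7. In the transition state the reacting atoms form a ring of six, and the calculation describes its shape as a boat.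

The drawings leave several things open. Do the carbon-oxygen cleavage and the carbon-carbon closure change side by side, or one after the other? Where on the path does the transition state lie? How high is it?

Two conventions are needed for what comes next. On the bonding side, the bond orders are of Wiberg's kind, in the IAO basis and the charges are IAO charges. On the energy side, what follows is electronic energy at B3LYP-D3(BJ)/def2-SVP in the gas phase wherever nothing else is named, with each barrier counted from the minimum at the reactant end of the path.

The place to look at the start of the stretch is the pair of chain ends, C3 and C7, and the ether link at C4. In the computed path, 1% into the stretch of the path in which the bonds change, the electronic energy at B3LYP-D3(BJ)/def2-SVP in the gas phase stands at 17.0 kcal/mol above the minimum at the reactant end of the path; C3-C7 is 2.82 Å long (bond order 0.02), O8-C4 is 1.51 Å long (0.86).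

The sequence of the two bonds is the next matter, and it is settled by following their bond orders from point to point. As for that sequence, along the path O8-C4 changes before C3-C7. The location of each change can be given separately: O8-C4 reaches half of its change at 31% of the stretch of the path in which the bonds change, whereas C3-C7 reaches half of its change at 60% of that stretch.

The position of the energy maximum is the next question. The calculation finds that the transition state comes at 41% of that stretch. The top of the path corresponds to a barrier in electronic energy above the minimum at the reactant end of the path at B3LYP-D3(BJ)/def2-SVP in the gas phase that comes to 33.2 kcal/mol. A single-point treatment on the same geometries gives a barrier in electronic energy above the minimum at the reactant end of the path at ωB97M-V/def2-TZVP//B3LYP-D3(BJ)/def2-SVP in the gas phase that comes to 40.3 kcal/mol.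

What remains is the product end, where the same two atom pairs are again the things to inspect, now with C7 as a carbon bearing four substituents and O8 as part of the carbonyl group. There, 98% into the stretch of the path in which the bonds change, the electronic energy at B3LYP-D3(BJ)/def2-SVP in the gas phase stands at 6.4 kcal/mol above the minimum at the reactant end of the path; C3-C7 is 1.71 Å long (bond order 0.88), O8-C4 is 2.52 Å long (0.02).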